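Exam question: in `O=[C:8]1[CH2:6][CH2:4][O:9]1>>O=[C:8]=[O:9].[CH2:6]=[CH2:4]`, which bonds among C4, C6, C8 and O9 have to be broken and which made, and how high is the barrier of this step? The step drawn here, read from left to right, is a loss of carbon dioxide from a beta-lactone ([2+2] cycloreversion to an alkene). Two bonds have to break, C6-C8 and C4-O9. The two remaining links among these atoms, C6-C4 and O9-C8, are single bonds in the reactant, and each rises to a double bond. No new connection appears between atoms that are unbonded on the left. The reactant `O=[C:8]1[CH2:6][CH2:4][O:9]1` holds a four-membered ring. Round that ring, C8 is bonded to C6 and to O9, C6 is bonded to C4, and C4 is bonded to O9. C8 is the carbonyl carbon: beyond its two ring bonds it carries a double bond to an oxygen atom outside the ring, and that oxygen bears no label. O9 is the ring oxygen, with a single bond to C8 and a single bond to C4. C6 and C4 are methylene carbons, each with two hydrogens beyond its two ring bonds. The ring therefore carries no substituent, and C6 stands next to the carbonyl carbon while C4 stands next to the ring oxygen. No atom in the drawing has a formal charge, and all four hydrogens stay on the carbons that bear them on the left. The right side holds two separate molecules and no ring: `O=[C:8]=[O:9]`, where C8 now bears two double bonds to oxygen, and `C=C`, where each methylene carbon has a double bond as its one bond to carbon. Both barriers are electronic energies in the gas phase, counted from the reactant at its lowest located minimum, on geometries from B3LYP-D3(BJ)/def2-SVP. This step's barrier is 41.5 kcal/mol at B3LYP/def2-SVP and 41.0 kcal/mol at B3LYP-D3(BJ)/def2-SVP: it moves by -0.5 kcal/mol. Among the 166 steps of its class computed alike the median move is -0.8 kcal/mol; between -1.3 kcal/mol and -0.5 kcal/mol lie eight of ten: this step lies at the upper edge of that span. A next step of this class computed alike: its barrier at B3LYP/def2-SVP plus the class's median, give or take 0.5 kcal/mol, is what to expect at B3LYP-D3(BJ)/def2-SVP: it held in eight of ten or more of these steps. Tried on this step: 40.7 kcal/mol expected, 41.0 kcal/mol found at B3LYP-D3(BJ)/def2-SVP: off by 0.3 kcal/mol, inside the allowance.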